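The frontier orbital energies of the two reacting molecules are the natural entry into the step `CC(C)[C:2]#[N+:1][CH2-:9].CN(C)C(=O)[C:5]#[N:8]>>CC(C)[C:2]1=[N:1][CH2:9][N:8]=[C:5]1C(=O)N(C)C`. The step drawn here, read from left to right, is a 1,3-dipolar cycloaddition of a nitrile ylide to a cyano group. Partner A is `[CH2-:9][N+:1]#[C:2]C(C)C`, which bears N1, C2 and C9, and partner B is `CN(C)C(=O)[C:5]#[N:8]`, which bears C5 and N8. Partner A has the HOMO of partner A at -5.3 eV at B3LYP-D3(BJ)/def2-SVP and the LUMO of partner A at -0.1 eV at B3LYP-D3(BJ)/def2-SVP. Partner B has the HOMO of partner B at -7.5 eV at B3LYP-D3(BJ)/def2-SVP and the LUMO of partner B at -1.5 eV at B3LYP-D3(BJ)/def2-SVP. Which pairing of an occupied orbital with an empty one lies closer? The gap from the HOMO of partner B to the LUMO of partner A at B3LYP-D3(BJ)/def2-SVP, 7.3 eV, is larger than the gap from the HOMO of partner A to the LUMO of partner B at B3LYP-D3(BJ)/def2-SVP, 3.8 eV.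

The drawn structures show what has to happen. In partner A, N1 stands between C2 and C9; it bears a formal positive charge, and C9, a methylene end, bears a formal negative one. C2 carries the isopropyl group. In partner B, C5 and N8 are the two atoms of the cyano group, and C5 also carries the dimethylamide group. Two bonds form, C2-C5 and C9-N8. The product is a five-membered ring. C5-N8 is drawn as a triple bond in partner B and as a double bond in the product, and N1-C2 of partner A likewise goes from a triple bond to a double bond. How long are the new bonds at the transition state, and how far has each come? Which partner gives electrons? What does it cost to bend each partner into shape?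

The optimised structure has lengths of 2.23 Å for C2-C5 and 2.67 Å for C9-N8 at the transition state. For comparison, the calculation has C2-C5 at 1.50 Å at the product end of the path and C9-N8 at 1.45 Å. The bond orders are of Wiberg's kind, in the IAO basis and the charges are IAO charges, at B3LYP-D3(BJ)/def2-SVP. In terms of bond order, the bond order of C9-N8 at the transition state, 0.15, is smaller than that of C2-C5, 0.26. C2-C5 has covered 25% of the way to its product bond order at the transition state, and C9-N8 has covered 14% of the way to its product bond order. The two forming bonds have made 20% of their change in bond order on average, and the saddle point is early. The same structure has C5-N8 with a bond order of 2.61 at the transition state and C9-N1 with a bond order of 1.56. The path runs in one stage.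

The direction of electron flow comes from the charges: partner A has given up 0.23 e of charge at the transition state, and partner B has taken up 0.23 e of charge at the transition state.

The next questions concern energy. Unless something else is named, barriers are counted from the complex of the two partners and given in free energy (harmonic, 1 atm), in the gas phase, at ωB97M-V/def2-TZVP//B3LYP-D3(BJ)/def2-SVP. By the calculation, the electronic distortion energy of partner B at B3LYP-D3(BJ)/def2-SVP in the gas phase, 8.6 kcal/mol, is larger than that of partner A, 6.8 kcal/mol. Set against these costs, the transition state has an electronic interaction energy of -18.1 kcal/mol between the two distorted partners at the transition state at B3LYP-D3(BJ)/def2-SVP in the gas phase. How high is the barrier? In the calculation, level after level on the same structures (the saddle point and the minima on both sides, from B3LYP-D3(BJ)/def2-SVP), the barrier in free energy (harmonic, 1 atm) above the complex of the two partners in the gas phase reads 9.2 kcal/mol at B3LYP-D3(BJ)/def2-SVP, 11.1 kcal/mol at M06-2X/6-311+G(d,p), 9.7 kcal/mol at M06-2X/6-31G(d), 11.8 kcal/mol at ωB97X-D/6-311+G(d,p) and 11.0 kcal/mol at ωB97M-V/def2-TZVP. Where does the step end? The path closes with a -53.4 kcal/mol reaction energy at ωB97M-V/def2-TZVP//B3LYP-D3(BJ)/def2-SVP in the gas phase, in free energy (harmonic, 1 atm), between the minima at the two ends of the path.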